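What is the barrier of the step below, and on what does the quoted number depend?

The reaction as drawn is `C[N:3]1[C:9](=O)[CH2:6][C@:5]1(C)c1ccc(F)cc1>>C[N:3]=[C:9]=O.C[C:5](c1ccc(F)cc1)=[CH2:6]`. The ring on the left has four atoms: N3, C9, C6 and C5. N3 carries a methyl group and is bonded to the carbonyl carbon C9. C9 is joined to the methylene carbon C6, and C6 is joined to C5. C5 carries a methyl group and a fluorophenyl group, and it is also bonded to N3, which closes the ring.

Comparing the two sides of the reaction, C6-C9 breaks and C5-N3 breaks. C6-C5 rises to a double bond, and N3-C9 rises to a double bond. The methyl group on N3 and the carbonyl oxygen on C9 stay in place in the isocyanate `CN=C=O`. The methyl and fluorophenyl groups stay on C5 in the alkene `C=C(C)c1ccc(F)cc1`. The step drawn here, read from left to right, is a [2+2] cycloreversion of a beta-lactam to an alkene and an isocyanate.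

Four questions are open. How high is the saddle point between these structures? From which point is that height counted? What happens to the number when the method changes and the geometries stay as they are? Where does the step lead in energy?

In what follows, energies are given in electronic energy at ωB97M-V/def2-TZVP//B3LYP-D3(BJ)/def2-SVP in the gas phase and a barrier is counted from the reactant at its lowest located minimum, unless something else is named. On that convention the step has a barrier of 50.1 kcal/mol at ωB97M-V/def2-TZVP//B3LYP-D3(BJ)/def2-SVP in the gas phase, in electronic energy, above the reactant at its lowest located minimum.

The starting point comes next. The left side of the reaction is one molecule, so no complex of two partners enters the count. A second starting point is open all the same, and with it the calculation arrives at a barrier of 50.1 kcal/mol at ωB97M-V/def2-TZVP//B3LYP-D3(BJ)/def2-SVP in the gas phase, in electronic energy, above the minimum at the reactant end of the path.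

Now the method, on unchanged structures. With the saddle point and the minima on both sides kept as optimised at B3LYP-D3(BJ)/def2-SVP, the barrier in electronic energy above the reactant at its lowest located minimum in the gas phase comes to 44.6 kcal/mol at B3LYP-D3(BJ)/def2-SVP, 49.5 kcal/mol at M06-2X/6-311+G(d,p), 49.1 kcal/mol at M06-2X/def2-TZVP, 50.7 kcal/mol at ωB97X-D/def2-TZVP and 50.1 kcal/mol at ωB97M-V/def2-TZVP. Set against the level of the geometries, going from B3LYP-D3(BJ)/def2-SVP to M06-2X/6-311+G(d,p)//B3LYP-D3(BJ)/def2-SVP, in electronic energy in the gas phase, raises the barrier, counted from the reactant at its lowest located minimum, by 4.9 kcal/mol. A second comparison uses the same reference, and going from B3LYP-D3(BJ)/def2-SVP to M06-2X/def2-TZVP//B3LYP-D3(BJ)/def2-SVP, in electronic energy in the gas phase, raises the barrier, counted from the reactant at its lowest located minimum, by 4.5 kcal/mol. In the third comparison, going from B3LYP-D3(BJ)/def2-SVP to ωB97X-D/def2-TZVP//B3LYP-D3(BJ)/def2-SVP, in electronic energy in the gas phase, raises the barrier, counted from the reactant at its lowest located minimum, by 6.1 kcal/mol.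

That leaves the far end of the path. The step has a reaction energy of 13.3 kcal/mol at ωB97M-V/def2-TZVP//B3LYP-D3(BJ)/def2-SVP in the gas phase, in electronic energy, between the minima at the two ends of the path. The calculation also gives a reaction energy of 10.6 kcal/mol at B3LYP-D3(BJ)/def2-SVP in the gas phase, in electronic energy, between the minima at the two ends of the path.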